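`[H]/[N:2]=[C:1](O)/[N:9]=[CH:5]/N`

Notes to self on the hydroxy and amino pair. What stays the same: the chain N2, C1, N9, C5, with an imine hydrogen on N2 and an amino group on C5, and the same closure. In both reactions the C5-N2 bond forms, and the product is a four-membered ring made of C1, N2, C5 and N9. In the drawn structures C5-N9 drops to a single bond, C1-N9 rises to a double bond, and C1-N2 drops to a single bond. The reacting atoms at the transition state form a ring of four atoms in each case.

What is changed: the group on C1. The hydroxy member starts from `[H]/[N:2]=[C:1](O)/[N:9]=[CH:5]/N` and runs as `[H]/[N:2]=[C:1](O)/[N:9]=[CH:5]/N>>N[CH:5]1[NH:2][C:1](O)=[N:9]1`. The amino member starts from `[H]/[N:2]=[C:1](N)/[N:9]=[CH:5]/N` and runs as `[H]/[N:2]=[C:1](N)/[N:9]=[CH:5]/N>>N[CH:5]1[N:9]=[C:1](N)[NH:2]1`. C1 takes no part in the new bond. It is the neighbour of N2, which does, and it is one end of two of the bonds whose order changes.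

Questions to carry along. How high is each barrier? How long is C5-N2 at the saddle point in each member, and how far along is it? Where does each step end in energy?

Convention before any energy: energies are given in electronic energy at ωB97M-V/def2-TZVP//B3LYP-D3(BJ)/def2-SVP in the gas phase, unless something else is named, and a barrier is counted from the minimum at the reactant end of the path. For the barriers, from the amino member to the hydroxy member the barrier in electronic energy above the minimum at the reactant end of the path at ωB97M-V/def2-TZVP//B3LYP-D3(BJ)/def2-SVP in the gas phase goes up by 2.2 kcal/mol, from 29.1 kcal/mol to 31.3 kcal/mol.

Now the transition states. A note on the wording for what comes next: the bond orders are of Wiberg's kind, in the IAO basis, at B3LYP-D3(BJ)/def2-SVP. The new bond is the one to ask about, and here the two members are about the same in the C5-N2 distance and the share of its change in bond order that C5-N2 has made, all at the transition state. As for the place of the saddle point on the path, the transition state is central in both members.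

Next, the end of the step. In the calculation, the reaction energy in electronic energy between the minima at the two ends of the path at ωB97M-V/def2-TZVP//B3LYP-D3(BJ)/def2-SVP in the gas phase for the amino member, 20.7 kcal/mol, is lower than that for the hydroxy member, 23.8 kcal/mol.

Closing entry, the barriers at the level of the geometries themselves, to set beside the pair above. The hydroxy member has a 33.8 kcal/mol barrier in electronic energy above the minimum at the reactant end of the path at B3LYP-D3(BJ)/def2-SVP in the gas phase for the hydroxy member. The amino member has a 31.4 kcal/mol barrier in electronic energy above the minimum at the reactant end of the path at B3LYP-D3(BJ)/def2-SVP in the gas phase for the amino member.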